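In `Cl/[CH:2]=[CH:5]/[CH:6]=[CH2:8].CC(=O)OC[CH:3]=[O:7]>>CC(=O)OC[C@H:3]1[C@H:2](Cl)[CH:5]=[CH:6][CH2:8][O:7]1` the bonds to make are C2-C3 and C8-O7. Those two new bonds close a ring. Reading the drawing around that ring, C5-C6 rises to a double bond, while C2-C5, C6-C8 and C3-O7 each drop to a single bond. The ring of the product has six atoms: C2, C3, O7, C8, C6 and C5.

The diene `[CH2:8]=[CH:6]/[CH:5]=[CH:2]/Cl` stays the same in both reactions. What changes is the aldehyde partner: `CC(=O)OC[CH:3]=[O:7]` carries an acetoxymethyl group on C3, and `[O:7]=[CH:3]C(F)F` carries a difluoromethyl group in that same place. C3 gains the new bond to C2. The group sits directly on a reacting atom, then, and one atom away from O7, which gains the other new bond. Nothing else differs between the two reactions.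

Anyone planning this reaction has plain questions at this point. How high is the barrier in each case? Has the new bond at C3 come as far in one member as in the other? What about the other new bond, C8-O7? And where does each reaction end up?

What follows is electronic energy at ωB97M-V/def2-TZVP on geometries from B3LYP-D3(BJ)/def2-SVP in the gas phase, with each barrier counted from the separated molecules, wherever nothing else is named. Each member's transition state is the exo one; the endo paths are not compared here. In the calculation, from the difluoromethyl member to the acetoxymethyl member the barrier in electronic energy above the separated molecules at ωB97M-V/def2-TZVP//B3LYP-D3(BJ)/def2-SVP in the gas phase goes up by 3.0 kcal/mol, from 23.0 kcal/mol to 26.0 kcal/mol.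

With those barriers in hand, I turn to the transition states and take the new bonds one at a time. The group stands on C3. The bond to ask about next is C2-C3, and then C8-O7 on the opposite side of the ring. Bond orders are Wiberg bond orders in the IAO basis, at B3LYP-D3(BJ)/def2-SVP. Taking the acetoxymethyl member on its own, at the transition state of the acetoxymethyl member, C2-C3 and C8-O7 are about equally far along. Side by side, the two members are about the same in the mean share of their change in bond order that the two forming bonds have made, the share of its change in bond order that C2-C3 has made, the share of its change in bond order that C8-O7 has made and the synchronicity, all at the transition state.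

That leaves the end of the step, with the ring closed and both partners joined in one molecule. Here the reaction energy in electronic energy between the separate, relaxed molecules of the two sides at ωB97M-V/def2-TZVP//B3LYP-D3(BJ)/def2-SVP in the gas phase for the difluoromethyl member, -31.8 kcal/mol, is lower than that for the acetoxymethyl member, -28.5 kcal/mol.

One last look at the pair of barriers: the barrier in electronic energy above the separated molecules at B3LYP-D3(BJ)/def2-SVP in the gas phase for the difluoromethyl member, 15.4 kcal/mol, is lower than that for the acetoxymethyl member, 18.7 kcal/mol.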